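`O=[C:9]=[CH:4]Cl.C1COC([CH:5]=[O:7])O1>>O=[C:9]1[C@@H:4](Cl)[C@H:5](C2OCCO2)[O:7]1`

`O=[C:9]=[CH:4]Cl.FC(F)(F)c1cccc([CH:5]=[O:7])c1>>O=[C:9]1[C@H:4](Cl)[C@@H:5](c2cccc(C(F)(F)F)c2)[O:7]1`

Taken from left to right as drawn, the one reaction is a [2+2] cycloaddition of a ketene with a carbonyl compound to a beta-lactone and so is the other.

Same in both: chloroketene stands on the left-hand side. C9 is its central carbon, double-bonded to C4 and to the terminal oxygen, and C4 carries the chlorine. Its partner on the left is an aldehyde each time, with C5 as the carbonyl carbon and O7 as the carbonyl oxygen.

The right-hand side of each reaction is a single molecule, a beta-lactone with a four-membered ring. Going round that ring, the atoms run C9, C4, C5, O7 and back to C9.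

Now the bonds, which are the same for both members. C4-C5 forms and C9-O7 forms, and neither has any counterpart on the left. C4-C9 drops to a single bond, and C5-O7 drops to a single bond. Both atom pairs stay linked; what is gone is one bond of each double bond.

One group differs, and it is the group on C5. The 1,3-dioxolan-2-yl member carries a five-membered ring with two oxygens. That ring is joined to C5 through the carbon between those two oxygens. The 3-(trifluoromethyl)phenyl member carries a benzene ring, joined to C5 through one ring carbon, and its trifluoromethyl group stands further off, meta to that carbon. On the left the group sits directly on the aldehyde carbon C5. On the right it sits directly on the lactone ring atom C5, which is bonded to both C4 and O7.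

One definition serves both members: right-hand side less left-hand side, taken between the separate, relaxed molecules of the two sides; the four numbers rest on the structures optimised in the gas phase; two reaction energies within 1.0 kcal/mol of each other are too close to call; otherwise the more negative one is named as the lower; neither the kind of energy nor the level changes: each number is an electronic reaction energy at B3LYP-D3(BJ)/def2-SVP.

The 1,3-dioxolan-2-yl member has a reaction energy of -43.0 kcal/mol in the gas phase, the 3-(trifluoromethyl)phenyl member one of -33.1 kcal/mol; the difference comes to 9.9 kcal/mol, and the lower value belongs to the 1,3-dioxolan-2-yl member.

In a conductor-like polarizable continuum model of acetonitrile the 1,3-dioxolan-2-yl member shows a reaction energy of -42.5 kcal/mol, the 3-(trifluoromethyl)phenyl member one of -33.4 kcal/mol; the 1,3-dioxolan-2-yl member's reaction energy is the lower of the two, by 9.1 kcal/mol.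

Subtracting the 1,3-dioxolan-2-yl member's reaction energy from the 3-(trifluoromethyl)phenyl member's gives the energy of a formal exchange: the 3-(trifluoromethyl)phenyl member's reaction forwards, the 1,3-dioxolan-2-yl member's backwards.

On going from the gas phase to the conductor-like model of acetonitrile the reaction energy of the 1,3-dioxolan-2-yl member shifts by +0.5 kcal/mol, the one of the 3-(trifluoromethyl)phenyl member by -0.3 kcal/mol; the difference between the two changes by 0.8 kcal/mol, from +9.9 kcal/mol to +9.1 kcal/mol.

In this class, where 461 pairs of 357 reactions are counted, the median sizes are 0.5 kcal/mol for the shift of a reaction energy and 0.3 kcal/mol for the change of a difference; in eight pairs out of ten the change stays at 0.8 kcal/mol or less; of 393 pairs with a lower member in the gas phase, that member is still the lower in the conductor-like model of acetonitrile in 383, the other one in none, and the call is too close in 10; this pair is part of that count.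

For one more pair from the class, carry the difference in the gas phase over unchanged; eight times out of ten the difference in the conductor-like model of acetonitrile lies within 0.8 kcal/mol of that; the ranking is kept in 383 of 393 ranked pairs; one reaction energy alone shifts by 0.5 kcal/mol in the median, more than the 0.3 kcal/mol of a difference but short of double; the accuracy of the continuum model is not what these counts test.

This pair's own difference changes by 0.8 kcal/mol between the two settings, within the rule's 0.8 kcal/mol; and the 1,3-dioxolan-2-yl member keeps the lower reaction energy from the gas phase to the conductor-like model of acetonitrile.

How often such an estimate holds was counted on some computed cases of the class; for further cases it may hold less often.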